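`C[C:9](Cl)=[C:1]=O.C1C[CH:2]=[CH:7]1`

A methyl group and a chlorine atom sit on C9, an oxygen atom sits on C1, and one hydrogen atom sits on each of C2 and C7 in the reaction `C[C:9](Cl)=[C:1]=O.C1C[CH:2]=[CH:7]1>>C[C@:9]1(Cl)[C:1](=O)[C@@H:7]2CC[C@H:2]12`. The step drawn here, read from left to right, is a [2+2] cycloaddition of a ketene with an alkene to a cyclobutanone. The ketene is `C[C:9](Cl)=[C:1]=O`, in which C9 is double-bonded to C1 and C1 is double-bonded to the oxygen atom. C9 carries no hydrogen atom, and C1 carries nothing beyond C9 and that oxygen. The alkene is cyclobutene, `[CH:2]1=[CH:7]CC1`, whose ring holds four carbon atoms: C2, C7 and two methylene groups joined to each other, one bonded to C2 and the other bonded to C7. As drawn, C2 and C7 carry the same groups, a hydrogen atom and a ring methylene, and the alkene has no substituent beyond its ring. Two bonds form, C9-C2 and C1-C7. C9-C1 drops to a single bond, and C7-C2 drops to a single bond. No bond breaks, and the carbon-oxygen double bond at C1 is drawn on both sides of the reaction. The product `C[C@:9]1(Cl)[C:1](=O)[C@@H:7]2CC[C@@H:2]21` contains a new four-membered ring of C9, C1, C7 and C2, the cyclobutanone, which shares the C7-C2 bond with the original ring of the alkene. C9 now bears the methyl group, the chlorine atom, C1 and C2, and C1 is a ketone carbon between C9 and C7. C2 and C7 are the two fusion atoms of the bicycle, and the product is drawn with three stereocentres, at C9, C7 and C2. Electronic energies in the gas phase, barriers from the separated molecules; both levels on geometries from B3LYP-D3(BJ)/def2-SVP. This step's barrier is 13.9 kcal/mol at B3LYP/def2-SVP and 7.1 kcal/mol at B3LYP-D3(BJ)/def2-SVP: it moves by -6.8 kcal/mol. Of its class 87 steps are computed alike: for them that move has a median of -6.1 kcal/mol, and eight of ten lie between -7.0 kcal/mol and -5.3 kcal/mol: this step lies inside that span. A next step of this class computed alike: its barrier at B3LYP/def2-SVP plus the class's median, give or take 0.9 kcal/mol, is what to expect at B3LYP-D3(BJ)/def2-SVP: it held in eight of ten or more of these steps. This step's own sum, 7.8 kcal/mol, misses its barrier at B3LYP-D3(BJ)/def2-SVP by 0.7 kcal/mol: within the allowance; without the median added the miss is 6.8 kcal/mol; this step is one of the 87 steps counted.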